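Start with the groups on the reactant, `COC(=O)[C:1]1=[C:5](C=O)[C@@H:3]2O[C@H:7]1[CH:9]=[CH:6]2`: C1 carries the methyl ester group, C5, its neighbour across the ring double bond, carries the formyl group, and C3, C7, C6 and C9 carry one hydrogen each. The reaction as drawn is `COC(=O)[C:1]1=[C:5](C=O)[C@@H:3]2O[C@H:7]1[CH:9]=[CH:6]2>>COC(=O)[c:1]1[c:5](C=O)[cH:3]o[cH:7]1.[CH:6]#[CH:9]`. As drawn, from left to right, this step is a retro-Diels-Alder loss of an alkyne from a 7-oxanorbornadiene to a furan.

The reactant is a bicycle with C3 and C7 as its two bridgeheads. C3 is bonded to C5, C6 and the bridging oxygen; C7 is bonded to C1, C9 and the same oxygen. Three bridges link these two atoms: the lone oxygen, the substituted pair C5 and C1, and the unsubstituted pair C6 and C9. Through the oxygen, a five-membered ring runs C3, C5, C1, C7, O. The all-carbon six-membered ring runs C1, C5, C3, C6, C9, C7. Both substituents stand on the pair that stays in the ring, and the pair that departs bears hydrogen alone.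

Two bonds break in this step, C3-C6 and C7-C9, each a single bond from a bridgehead to the unsubstituted pair. No bond forms between atoms that were unbonded, and the oxygen keeps both its carbon neighbours. C3-C5 rises to a double bond, C1-C7 rises to a double bond, and C5-C1 drops to a single bond. What is new is the furan ring of `COC(=O)[c:1]1[cH:7]o[cH:3][c:5]1C=O`, with the ester on C1, the formyl group on C5, and a hydrogen on each of C3 and C7, plus the triple bond C9-C6 of `C#C`, with one hydrogen at each end.

On geometries from B3LYP-D3(BJ)/def2-SVP throughout: electronic energies in the gas phase, with barriers from the reactant at its lowest located minimum. This step's barrier reads 37.2 kcal/mol at B3LYP/def2-SVP and 36.8 kcal/mol at B3LYP-D3(BJ)/def2-SVP, a move by -0.4 kcal/mol. The class's own record, 153 steps computed alike: a median move of -0.1 kcal/mol, eight of ten from -0.5 kcal/mol to +0.7 kcal/mol: this step lies inside that span. A small median move, -0.1 kcal/mol: on a next step of this class computed alike allow for 0.8 kcal/mol around the barrier at B3LYP/def2-SVP with the median added: so near the sum came to the barrier at B3LYP-D3(BJ)/def2-SVP in eight of ten or more of these steps. For this step too the sum came within the allowance: 37.1 kcal/mol, 0.3 kcal/mol from its barrier at B3LYP-D3(BJ)/def2-SVP.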